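How high is the barrier to turning each of these two molecules about its marked bond? The answer starts with the drawings: `C[O:6][c:9]1ccc[cH:5][c:4]1-[c:1]1[c:10](-[c:3]2ccnc[cH:8]2)n[n:7][n:14]1[CH2:11]C(=O)[NH:13]c1ccc(-c2ccccc2)cn1`, molecule A, and `C[O:20][c:16]1cc(Cl)c[cH:22][c:21]1-[c:18]1[n:17](-[c:15]2ccc(Cl)cc2Cl)nc(C(=O)NN2C[C@H]3CCC[C@H]3C2)[n:19]1`, molecule B. Each shows a biaryl-type turn through the plane. At the moving bond, each joins a benzene ring to a five-membered ring holding three nitrogen atoms. Coordinates and energies were taken from OrbMol v2 (a neural network potential). The next step is to read the flanks of that bond, for these are the atoms that must pass one another. Around C4-C1 of molecule A, C9 bears a methoxy group, C5 bears a hydrogen, C10 bears an aryl ring and N14 bears a methylene carbon. Of the four atoms beside the axis of molecule B, N17 bears an aryl ring, N19 is bare, C16 bears a methoxy group and C22 bears a hydrogen. The benzene sides read alike, whereas the five-membered sides part company. These molecules differ in more than the groups next to the axis. Further out, molecule A carries an amide arm ending in a phenyl-substituted pyridine, and molecule B carries chlorine atoms and a hydrazide ending in a fused bicyclic amine. With the flanks named, the pairs that meet at the top can be written down. In the flat form of molecule A C9 lines up with N14, and C5 with C10. At the transition state C16 of molecule B faces N19 and C22 faces N17. Gas-phase electronic energy is meant, counted from the first minimum. The climbs reach a saddle point 14.8 kcal/mol above the start for molecule A and a saddle point 5.7 kcal/mol above the start for molecule B. A single starting conformer stands behind each barrier. Molecule A comes first, and its labels need reading: O6 is the methoxy oxygen on C9, H5 sits on C5, C3 opens the pyridine ring on C10, H11 belongs to the methylene carbon C11, and H13 is the amide hydrogen of that arm. The twist of one ring against the other of molecule A reads 1° at the saddle point, against about 60° in the form it leaves and about 55° in the form it reaches. Where C9 of molecule A passes N14, O6···H11 closes to 2.23 Å in the transition structure. At the transition state, where C5 of molecule A meets C10, H5···C3 is down to 2.19 Å. In the form it leaves the distance H13···N7 of molecule A is 2.3 Å, at the transition state 2.9 Å, in the form it reaches 3.2 Å. C10-C3 of molecule A turns as well on the way, and N14-C11 of molecule A turns as well on the way. The end of molecule A lies 1.0 kcal/mol above the start, which leaves a return barrier of molecule A of 13.8 kcal/mol. The potential stands in for ωB97M-V with def2-TZVPD. In molecule B, O20 is the methoxy oxygen on C16, and C15 opens the dichlorophenyl ring on N17. The twist of one ring against the other of molecule B reads 4° at the transition state, against about 55° in the form it leaves and about 65° in the form it reaches. At the transition state, where C16 of molecule B meets N19, O20···N19 is down to 2.64 Å. N17-C15 of molecule B turns as well on the way. End minus start of molecule B is 0.8 kcal/mol, too little to call one the lower. A single saddle point was located in each molecule, and more may exist. Set side by side, the two climbs answer the opening question. Molecule A has the higher barrier, 9.1 kcal/mol above that of molecule B.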